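`C/[CH:1]=[C:8](\C(F)(F)F)[O:9][B:4](C)C.C[CH:3]=[O:6]`

Two bonds have to be made, C1-C3 and B4-O6, and one has to be broken, O9-B4, in the reaction `C/[CH:1]=[C:8](\C(F)(F)F)[O:9][B:4](C)C.C[CH:3]=[O:6]>>C[C@@H:1]([C:8](C(F)(F)F)=[O:9])[C@H:3](C)[O:6][B:4](C)C`. As drawn, from left to right, this step is an aldol addition of a boron enolate to an aldehyde over a ring of six in which boron passes from the enolate's oxygen to the aldehyde's. The left side holds two molecules. In the enolate, C1 carries a methyl group and one hydrogen and is doubly bonded to C8, while C8 carries a trifluoromethyl group and O9. O9 is bonded to B4, a boron atom with two methyl groups. Across C1-C8, the methyl group on C1 is drawn cis to the trifluoromethyl group and trans to O9. The aldehyde is acetaldehyde, in which C3 carries a methyl group and one hydrogen and is doubly bonded to O6. The right side holds one molecule. Its C1-C3 bond joins two carbons that each carry a methyl group and one hydrogen, and each of the two is drawn as a stereocentre. C1 is also bonded to C8, the carbonyl carbon of a trifluoromethyl ketone. C3 is also bonded to O6, which bears B4 with its two methyl groups. In the enolate part, C1-C8 drops to a single bond and C8-O9 rises to a double bond. In the aldehyde part, O6-C3 drops to a single bond. Each reaction energy is taken between the separate, relaxed molecules of the two sides; the geometries come from B3LYP-D3(BJ)/def2-SVP and stay the same at both levels; all energies are electronic energies in the gas phase. From M06-2X/def2-TZVP to ωB97M-V/def2-TZVP this step's reaction energy goes from -24.2 kcal/mol to -25.1 kcal/mol; the shift is -0.9 kcal/mol. In this class, with 54 steps counted, the median shift is -0.7 kcal/mol, with eight of ten between -1.0 kcal/mol and -0.2 kcal/mol; this step is among those counted and lies inside that span. For a further step of this class, the estimate of the reaction energy at ωB97M-V/def2-TZVP is the value at M06-2X/def2-TZVP less 0.7 kcal/mol, allowing 0.5 kcal/mol (how far that span reaches from its median); what the margin covers is the shift's spread among the counted steps, not the error of either level. For this step the rule yields -24.2 kcal/mol less 0.7 kcal/mol, that is -24.9 kcal/mol; the value computed at ωB97M-V/def2-TZVP is -25.1 kcal/mol, 0.2 kcal/mol away, inside the margin.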